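The dipole `CC[C:1]#[N+:7][N-:6]C` carries an ethyl group on C1 and a methyl group on N6, with N7 between them bearing the formal positive charge and N6 the negative one. In the alkyne `C[C:5]#[CH:8]`, C5 bears a methyl group and C8 only a hydrogen. C1-C8 forms and N6-C5 forms in the same step, so a ring of five atoms closes and `CCc1cc(C)n(C)n1` results.

The forecaster reasoned that the alkyne is poorly activated by its methyl group. It reasoned that this methyl group would press against the methyl group on N6 as the nitrogen-carbon bond closes. The forecaster judged the dipole to be a reactive one, so the barrier should be neither negligible nor prohibitive. For the reaction energy the forecaster argued that two pi bonds would be traded for two sigma bonds, that a charge-separated dipole would be consumed and that the ring of the product would add stabilisation of its own.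

A convention comes before any energy: barriers are counted from the separated molecules; unless something else is named they are given in electronic energy, in the gas phase, at ωB97M-V/def2-TZVP//B3LYP-D3(BJ)/def2-SVP. On that footing the saddle point stands for an 8.3 kcal/mol barrier in electronic energy above the separated molecules at ωB97M-V/def2-TZVP//B3LYP-D3(BJ)/def2-SVP in the gas phase. The blind forecast of 14.0 kcal/mol for the barrier in electronic energy above the separated molecules at ωB97M-V/def2-TZVP//B3LYP-D3(BJ)/def2-SVP in the gas phase lies 5.7 kcal/mol over the calculated value. As for the energy between the two sides, the blind forecast of -75.0 kcal/mol for the reaction energy in electronic energy between the separate, relaxed molecules of the two sides at ωB97M-V/def2-TZVP//B3LYP-D3(BJ)/def2-SVP in the gas phase lies 37.3 kcal/mol over the calculated value.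

The same saddle point carries other numbers once the kind of energy changes. With the vibrational ground level included, going from electronic energy to electronic energy with zero-point energy at B3LYP-D3(BJ)/def2-SVP in the gas phase moves the barrier, counted from the separated molecules, by 0.9 kcal/mol, which counts as about the same. One kind further on, going from electronic energy to enthalpy at B3LYP-D3(BJ)/def2-SVP in the gas phase moves the barrier, counted from the separated molecules, by 0.4 kcal/mol, which counts as about the same. The free energy is a different matter, and the calculation gives a 20.2 kcal/mol barrier in free energy (harmonic, 1 atm) above the separated molecules at ωB97M-V/def2-TZVP//B3LYP-D3(BJ)/def2-SVP in the gas phase. With the low modes treated after Grimme the result is a 20.5 kcal/mol barrier in free energy (low modes after Grimme, 1 atm) above the separated molecules at ωB97M-V/def2-TZVP//B3LYP-D3(BJ)/def2-SVP in the gas phase. The standard state of a free energy fixes the pressure or concentration at which every species is counted, and for dissolved species the usual choice is unit molar concentration. Referred to that concentration, the harmonic value becomes an 18.3 kcal/mol barrier in free energy (harmonic, 1 M) above the separated molecules at ωB97M-V/def2-TZVP//B3LYP-D3(BJ)/def2-SVP in the gas phase.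

The starting point of the count remains. The two partners can form a complex ahead of the saddle point, and from there the climb is a 12.9 kcal/mol barrier in electronic energy above the complex of the two partners at ωB97M-V/def2-TZVP//B3LYP-D3(BJ)/def2-SVP in the gas phase.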